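Notes to self on this step, drawn as `O=[C:3]([N:1]=[N+:5]=[N-:7])[C:6]1(c2ccccc2Cl)CC1>>[N:7]#[N:5].O=[C:3]=[N:1][C:6]1(c2ccccc2Cl)CC1`. C3 is the carbonyl carbon. It holds N1 on one side and C6 on the other. N1 is the azide nitrogen bonded to carbon, and N5 and N7 complete the chain. C6 bears the ortho-chlorophenyl group and is part of a ring. That ring is a cyclopropane. Reading the two sides against each other, C6-N1 forms, C6-C3 breaks and N1-N5 breaks. C3-N1 rises to a double bond and N5-N7 rises to a triple bond.

As drawn, from left to right, this step is a Curtius rearrangement.

From the structures, the forecaster reasoned that C6 would be a good migrating group, and that the aryl ring would add electron donation toward the nitrogen. It expected the ortho chlorine to have a small effect on the barrier. The forecaster thought the loss of dinitrogen would be the dominant cost of the climb. For the two ends of the step, the forecaster reasoned that a strong nitrogen triple bond and a cumulated isocyanate would be gained, and that only a weak nitrogen-nitrogen bond and an ordinary carbon-carbon bond would be paid for them. It mistakenly thought the groups on C6 should give the product some further stabilisation through conjugation with the isocyanate nitrogen, but C6 is saturated and keeps the aryl ring out of conjugation with that nitrogen.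

Now the height of the climb. Unless something else is named, an energy here is an electronic energy at ωB97M-V/def2-TZVP on geometries from B3LYP-D3(BJ)/def2-SVP in the gas phase, and a barrier is counted from the reactant at its lowest located minimum. The calculation gives a 32.2 kcal/mol barrier in electronic energy above the reactant at its lowest located minimum at ωB97M-V/def2-TZVP//B3LYP-D3(BJ)/def2-SVP in the gas phase. The blind forecast of 25.0 kcal/mol for the barrier in electronic energy above the reactant at its lowest located minimum at ωB97M-V/def2-TZVP//B3LYP-D3(BJ)/def2-SVP in the gas phase came out 7.2 kcal/mol too low.

Next, the same saddle point in other kinds of energy. Zero-point energy is the vibrational energy a molecule keeps even in its lowest vibrational state. With that term included, the step shows a 29.1 kcal/mol barrier in electronic energy with zero-point energy above the reactant at its lowest located minimum at ωB97M-V/def2-TZVP//B3LYP-D3(BJ)/def2-SVP in the gas phase. Enthalpy comes next, with a 29.6 kcal/mol barrier in enthalpy above the reactant at its lowest located minimum at ωB97M-V/def2-TZVP//B3LYP-D3(BJ)/def2-SVP in the gas phase. Free energy brings a 28.2 kcal/mol barrier in free energy (harmonic, 1 atm) above the reactant at its lowest located minimum at ωB97M-V/def2-TZVP//B3LYP-D3(BJ)/def2-SVP in the gas phase. The treatment of the low modes is the next thing to vary, and here the step has a 28.4 kcal/mol barrier in free energy (low modes after Grimme, 1 atm) above the reactant at its lowest located minimum at ωB97M-V/def2-TZVP//B3LYP-D3(BJ)/def2-SVP in the gas phase. The standard state comes last, and the harmonic treatment there has a 28.2 kcal/mol barrier in free energy (harmonic, 1 M) above the reactant at its lowest located minimum at ωB97M-V/def2-TZVP//B3LYP-D3(BJ)/def2-SVP in the gas phase. The Grimme treatment has a 28.4 kcal/mol barrier in free energy (low modes after Grimme, 1 M) above the reactant at its lowest located minimum at ωB97M-V/def2-TZVP//B3LYP-D3(BJ)/def2-SVP in the gas phase.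

That leaves where the step leads. The path closes with a -52.1 kcal/mol reaction energy in electronic energy between the minima at the two ends of the path at ωB97M-V/def2-TZVP//B3LYP-D3(BJ)/def2-SVP in the gas phase. A second figure is a -44.5 kcal/mol reaction energy in electronic energy between the minima at the two ends of the path at B3LYP-D3(BJ)/def2-SVP in the gas phase. A third is a -49.4 kcal/mol reaction energy in electronic energy between the separate, relaxed molecules of the two sides at ωB97M-V/def2-TZVP//B3LYP-D3(BJ)/def2-SVP in the gas phase. The blind forecast of -35.0 kcal/mol for the reaction energy in electronic energy between the separate, relaxed molecules of the two sides at ωB97M-V/def2-TZVP//B3LYP-D3(BJ)/def2-SVP in the gas phase came out 14.4 kcal/mol too high.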